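The bonds to be made and broken carry their atom labels in the reaction as drawn: `CCc1c([CH:7]=[O:1])[nH]c(C(=O)OCc2ccccc2)c1C.CC1=C(C)N(C)[C:9]N1C.CO>>CCc1c([C@@H:7]([O-:1])[c:9]2n(C)c(C)c(C)[n+]2C)[nH]c(C(=O)OCc2ccccc2)c1C.CO`

C7-C9 forms, joining the aldehyde carbon C7 to the carbene carbon C9. C7-O1 becomes a single bond. In the product O1 is drawn with a minus sign, and a ring nitrogen beside C9 with a plus sign. The change drawn is an addition of an N-heterocyclic carbene to an aldehyde, with methanol beside the oxygen.

What stands on the reacting atoms? C7 bears a hydrogen and sits on a carbon of the pyrrole ring. That ring carbon has the ring nitrogen, with its hydrogen, on one side and the ethyl-bearing carbon on the other. The ester group stands on the second carbon beside that nitrogen. C9 lies between two nitrogens, each with a methyl group. The ring of the tetramethylimidazolylidene has five members, with a methyl group on each of its other two carbons. The methanol appears unchanged on both sides of the drawing.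

How far apart are C7 and C9 at the transition state? The computed geometry shows C7-C9 of length 2.15 Å at the saddle point, beside a C7-C9 separation of 1.52 Å at the path's product end.

Now the two bonds at that saddle point. GFN2-xTB yielded the Wiberg bond orders. The computed structure carries a C7-C9 bond order of 0.34 in the transition state, with a C7-O1 bond order of 1.58.

How large is the barrier, and where does the step finish? Gas-phase free energy (1 atm, 298 K, low modes treated after Grimme) is meant, measured from the starting minimum; at the start of the path the molecules form a single complex. A neural network potential named OrbMol v2 produced both geometries and energies. The potential imitates ωB97M-V with def2-TZVPD. Each electronic energy holds a correction from a small network taught on like steps at the potential's target DFT level. The calculation gives this addition a 4.6 kcal/mol barrier. The step closes with a reaction energy that comes to -10.1 kcal/mol between the path's two minima, where the products lie together as one complex. The start is one located arrangement of the partners, in one conformer, which need not be the lowest. Not drawn is a hydrogen bond at all three points, from a hydroxyl hydrogen of the methanol to O1. The thermal terms come from the potential without the correction.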